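Problem. Take the fragmentation `[H]/N=[CH:1]/[CH2:2]/[C:9](=N\[H])[O:3]C>>N=[C:9]=[CH2:2].[H]/N=[CH:1]/[O:3]C`. How high is the barrier, and where does the transition state sit between the reactant and the products? Energies are given in electronic energy at B3LYP-D3/TZVP in the gas phase, unless something else is named, and a barrier is counted from the reactant as the data set optimised it on its own. The energies are the RGD1 data set's own, at B3LYP-D3/TZVP; the set assigned the saddle point to this reaction with a trained classifier and reports no path followed from it at a DFT level; bond orders and charges are ours, at B3LYP-D3(BJ)/def2-SVP on the data set's geometries.

Solution. Read the reactant as drawn. C2 is a methylene carbon between two imine-type carbons: C1, which bears one hydrogen, and C9, which also bears the methoxy oxygen O3. On the product side there are two molecules. One holds C9 and C2 in a cumulated chain with nitrogen. The other holds C1, its imine nitrogen and the methoxy group, now attached through O3.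

So the bookkeeping is this. C2-C1 breaks. C9-O3 breaks. C1-O3 forms. C2-C9, drawn single in the reactant, rises to a double bond in the product. The methoxy group changes its carbon, from C9 to C1, and the carbon chain is cut at C2. The four reacting atoms C1, C2, C9 and O3 close a ring of four atoms at the saddle point.

What does that ring look like at the saddle point? The calculation gives lengths of 1.59 Å for C1-O3 and 2.18 Å for C2-C1 and 1.54 Å for C9-O3 at the transition state.

How much bonding do these contacts hold? A note to self on definitions: the bond orders are of Wiberg's kind, in the IAO basis and the charges are IAO charges, at B3LYP-D3(BJ)/def2-SVP on the data set's geometries. The calculation gives a C1-O3 bond order of 0.66 at the transition state and a C2-C9 bond order of 1.24. For the two breaking bonds, the bond order of C2-C1 at the transition state, 0.35, is smaller than that of C9-O3, 0.70.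

How much of its own change has each bond made? By the calculation, C1-O3 has made 60% of its change in bond order at the transition state, C2-C1 has made 65% of its change in bond order, and C9-O3 has made 35% of its change in bond order. As an average, the three forming and breaking bonds have made 53% of their change in bond order on average. On the position question the calculation's verdict is that the transition state is central.

Where does the charge sit in the ring? The calculation puts -0.52 e on C2 at the transition state and 0.34 e on C9.

Now the energies. How high is the climb for swapping two bonds inside a ring of four atoms? The calculation gives a barrier of 79.7 kcal/mol in electronic energy at B3LYP-D3/TZVP in the gas phase (above the reactant as the data set optimised it on its own). What does splitting one molecule into two cost overall? The calculation gives a reaction energy of 26.4 kcal/mol in electronic energy at B3LYP-D3/TZVP in the gas phase (between the molecules of the two sides, each as the data set optimised it on its own). And for the back reaction, the addition of the two products to each other? There the calculation gives a 53.3 kcal/mol reverse barrier in electronic energy at B3LYP-D3/TZVP in the gas phase (above the separate products, each as the data set optimised it on its own).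

In short: a barrier of 79.7 kcal/mol in electronic energy at B3LYP-D3/TZVP in the gas phase (above the reactant as the data set optimised it on its own); a central transition state.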